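The step joins `CO[c:9]1[cH:3][cH:6][cH:2]o1` and `COC(=O)[CH:7]=[O:5]` to give `COC(=O)[C@@H:7]1[O:5][C@H:2]2[CH:6]=[CH:3][C@:9]1(OC)O2`. In the furan, C9 carries a methoxy group and is bonded to the ring oxygen; C2, the other carbon next to that oxygen, carries a hydrogen. In the second molecule, C7 is the aldehyde carbon, double-bonded to O5 and attached directly to a methyl ester group.

Which bonds must change? C9-C7 forms and C2-O5 forms. Inside the old furan, C3-C6 rises to a double bond, while C9-C3 and C2-C6 drop to single bonds. C7-O5 drops to a single bond. The reacting atoms make a ring of six atoms at the transition state, in the exo arrangement, with the ester carbonyl s-cis to the reacting C7-O5 double bond. In the product C9 bears two oxygens, and the ring oxygen has become a bridge.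

How high a barrier would one expect from these structures alone? The forecaster reasoned that the methoxy group enriches the furan in electrons and that the ester group depletes the aldehyde. It reasoned that such a pairing should keep the climb small for a furan. The forecaster pictured positive charge on the furan fragment supported by the ring oxygen, and it thought that negative charge on the aldehyde oxygen would be supported by the neighbouring ester.

What would one expect for the reaction energy? The forecaster argued that two new single bonds would replace a strong carbonyl double bond and the special stability of the furan. It thought that the bridged product would give back only part of that, so the forecaster expected a limited release of energy.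

A convention comes before any energy: unless something else is named, an energy here is an electronic energy at ωB97M-V/def2-TZVP on geometries from B3LYP-D3(BJ)/def2-SVP in the gas phase, and a barrier is counted from the separated molecules.

For this saddle point the calculation finds a barrier in electronic energy above the separated molecules at ωB97M-V/def2-TZVP//B3LYP-D3(BJ)/def2-SVP in the gas phase that comes to 19.6 kcal/mol. The blind forecast of 16.0 kcal/mol for the barrier in electronic energy above the separated molecules at ωB97M-V/def2-TZVP//B3LYP-D3(BJ)/def2-SVP in the gas phase came out 3.6 kcal/mol too low.

Across the whole step the result is a reaction energy in electronic energy between the separate, relaxed molecules of the two sides at ωB97M-V/def2-TZVP//B3LYP-D3(BJ)/def2-SVP in the gas phase that comes to -5.2 kcal/mol. On that quantity, the blind forecast of -9.0 kcal/mol for the reaction energy in electronic energy between the separate, relaxed molecules of the two sides at ωB97M-V/def2-TZVP//B3LYP-D3(BJ)/def2-SVP in the gas phase came out 3.8 kcal/mol too low.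

From where else can the climb be counted? The two partners form a complex, and from there the same saddle point has a barrier in electronic energy above the complex of the two partners at ωB97M-V/def2-TZVP//B3LYP-D3(BJ)/def2-SVP in the gas phase that comes to 25.4 kcal/mol.

What do other levels give on the same geometries? Side by side, on the geometries optimised at B3LYP-D3(BJ)/def2-SVP, the saddle point's and those of the minima on both sides, the barrier in electronic energy above the separated molecules in the gas phase comes to 16.7 kcal/mol at B3LYP-D3(BJ)/def2-SVP, 15.3 kcal/mol at B3LYP-D3(BJ)/6-31G(d), 16.2 kcal/mol at PBE0-D3(BJ)/def2-TZVP, 21.4 kcal/mol at ωB97X-D/6-311+G(d,p) and 19.6 kcal/mol at ωB97M-V/def2-TZVP. Taking one shift singly, set against B3LYP-D3(BJ)/def2-SVP, ωB97X-D/6-311+G(d,p)//B3LYP-D3(BJ)/def2-SVP raises the barrier, counted from the separated molecules, by 4.6 kcal/mol, both in electronic energy in the gas phase. For another functional, set against B3LYP-D3(BJ)/def2-SVP, PBE0-D3(BJ)/def2-TZVP//B3LYP-D3(BJ)/def2-SVP moves the barrier, counted from the separated molecules, by 0.5 kcal/mol, which counts as about the same, both in electronic energy in the gas phase.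

What does a surrounding medium do? For acetonitrile, going from the gas phase to the SMD (solvation model based on density) continuum model of acetonitrile at B3LYP-D3(BJ)/def2-SVP, in electronic energy, moves the barrier, counted from the separated molecules, by 0.2 kcal/mol, which counts as about the same. For toluene, going from the gas phase to the SMD (solvation model based on density) continuum model of toluene at B3LYP-D3(BJ)/def2-SVP, in electronic energy, moves the barrier, counted from the separated molecules, by 0.3 kcal/mol, which counts as about the same.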